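`FC(F)[CH2:3][OH:5].C/[N:4]=[CH:2]/c1cccc(C#N)c1>>FC(F)[CH:3]=[O:5].C[NH:4][CH2:2]c1cccc(C#N)c1`

`FC(F)[CH2:3][OH:5].CC(C)(C)/[CH:2]=[N:4]/C>>FC(F)[CH:3]=[O:5].CC(C)(C)[CH2:2][NH:4]C`

Read from left to right, both reactions drawn here are of one class: each is an uncatalysed transfer of two hydrogens from an alcohol to an imine.

The 3-cyanophenyl member and the tert-butyl member share the same alcohol, the same core of the imine and the same set of reacting bonds. The alcohol is a primary one: C3 carries O5, H3, a second hydrogen and a difluoromethyl group, and O5 carries H5. The imine in each member has a double bond between C2 and N4, with a methyl group on N4 and one hydrogen on C2. In both members H5 and H3 pass from the alcohol to the imine: the O5-H5 bond and the H3-C3 bond break, while the H5-N4 bond and the H3-C2 bond form. C3-O5 rises to a double bond, and C2-N4 drops to a single bond.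

The one group that is changed stands directly on C2, an atom that gains a bond, the one to H3. In the 3-cyanophenyl member this group is a benzene ring joined to C2, with a cyano group at the ring position meta to that link. In the tert-butyl member it is a quaternary carbon joined to C2 and bearing three methyl groups.

The alcohol becomes difluoroacetaldehyde in both members. Each imine becomes a secondary amine, with the former H5 on N4 and a methylene carbon at C2 that bears the changed group.

The level and the medium stay the same throughout: B3LYP-D3(BJ)/def2-SVP, in the gas phase; no lower barrier is named where the two lie within 1.0 kcal/mol; for either member a barrier is the height above the separated molecules; one set of geometries, from B3LYP-D3(BJ)/def2-SVP, serves both kinds of energy, and the harmonic frequencies come from there too; zero-point-corrected means that the zero-point energy of the harmonic vibrations is added to the electronic energy.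

For the 3-cyanophenyl member the barrier in electronic energy is 19.2 kcal/mol, for the tert-butyl member it is 16.4 kcal/mol; the gap is 2.8 kcal/mol, and the lower barrier is the tert-butyl member's.

The 3-cyanophenyl member comes to a barrier of 17.6 kcal/mol in the zero-point-corrected energy, the tert-butyl member to one of 15.1 kcal/mol; the tert-butyl member's is the lower by 2.5 kcal/mol.

Between electronic energy and the zero-point-corrected energy the two barriers move by -1.6 kcal/mol (the 3-cyanophenyl member) and -1.3 kcal/mol (the tert-butyl member): the gap (the tert-butyl member's barrier less the 3-cyanophenyl member's) goes from -2.8 kcal/mol to -2.5 kcal/mol and so moves by 0.3 kcal/mol.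

Taking the counted pairs of the class together, 192 pairs of 189 reactions, by size, the median move is 1.6 kcal/mol for a barrier and 0.2 kcal/mol for a gap, and eight gaps of ten move by 0.6 kcal/mol or less; of the 103 pairs with a called gap in electronic energy the order is the same in the zero-point-corrected energy for 94, the other way round for none and too close to call for 9; this pair is among those counted.

Turning to a further pair of the class, take the gap in electronic energy as the estimate of the gap in the zero-point-corrected energy, usually to within 0.6 kcal/mol; the barriers themselves move at least twice as far: 1.6 kcal/mol in the median against 0.2 kcal/mol; how true the harmonic treatment is lies outside these numbers.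

Worked on this pair: a move of 0.3 kcal/mol, within the allowance of 0.6 kcal/mol; and the order stands: the lower barrier is the tert-butyl member's in electronic energy and in the zero-point-corrected energy.

How often such an estimate holds was counted on some computed cases of the class; for further cases it may hold less often.

Outside that comparison, on the same geometries, the more reliable ωB97M-V/def2-TZVP gives electronic barriers of 30.4 kcal/mol for the 3-cyanophenyl member and 27.8 kcal/mol for the tert-butyl member.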